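Given the reaction `[C@@H]1(n2nc(nc2N(CC1)[CH2:6]C(C)(C)O)Nc1cc(OC)c(cc1)-n1cc(nc1)C)C1CC1.[O:3][N:9]1C(=O)c2c(C1=O)cccc2>>c1c(cc(OC)c(-n2cc(C)nc2)c1)Nc1nn2[C@H](C3CC3)CCN(c2n1)[CH:6]C(O)(C)C.O=C1[N:9]([OH:3])C(c2ccccc12)=O`, how high is the barrier, and how long are the changing bonds at the transition state?

The reactants are the substrate and the phthalimide oxyl. In the substrate, C6 is a methylene carbon joined to a ring nitrogen and to the carbon that bears the hydroxyl group and two methyl groups. In the oxyl, O3 stands on N9, the nitrogen between the two carbonyl groups. In the products the former H6 sits on O3, so the C6-H6 bond breaks and the H6-O3 bond forms. The drawing shows a hydrogen atom transfer to the phthalimide N-oxyl radical.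

The forecaster saw the drawings, the changing bonds, the method and the questions, and no number. The forecaster pictured the oxygen radical taking H6 from C6 in a nearly linear arrangement. It reasoned that the lone pair of the neighbouring nitrogen would stabilise the developing radical; it thought that delocalisation into the triazole would make this activation weaker. The forecaster judged H6-O3 to be of similar strength to the activated C6-H6 bond, and it expected a step close to thermoneutral. The transition state should therefore be fairly central. The forecaster argued that a bond from oxygen to hydrogen would be intrinsically shorter than one from carbon to hydrogen; it concluded that C6-H6 should be somewhat longer than H6-O3 at such a transition state. On the barrier, the forecaster reasoned that loss of zero-point energy in the stretching mode would lower the electronic cost, while stiffening of the soft modes would raise the free energy. It expected the two effects to roughly cancel, with a small net increase.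

Turning to the calculated values, numbers mean gas-phase free energy (low modes after Grimme, 298 K, 1 atm), counted from the partners' complex. OrbMol v2 (a neural network potential) supplied both energies and geometries. The potential imitates ωB97M-V/def2-TZVPD. A small network taught on like steps at the potential's target DFT level adjusted the electronic energies and left the geometries unchanged.

The bond that breaks comes first: the reactants have a C6-H6 length of 1.10 Å at the path's reactant end. The saddle point has C6-H6 at 1.28 Å. The guess of 1.29 Å for C6-H6 lay 0.01 Å too long. The same picture shows H6-O3 at 1.27 Å in the transition structure. On the bond to O3, the guess of 1.23 Å for H6-O3 proved 0.04 Å too short. The product has H6-O3 of length 0.99 Å at the path's end. The oxyl's own bond between nitrogen and oxygen appears as N9-O3 at 1.25 Å at the path's reactant end, N9-O3 at 1.33 Å at the saddle point and N9-O3 at 1.36 Å in the path's last minimum.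

The energies remain. This step carries a 10.3 kcal/mol reaction energy from the first minimum to the last, where the products stay together as one complex. At this level and between these minima, the step lies further uphill than the forecaster's guess of close to thermoneutral. Its height is an activation barrier of 16.3 kcal/mol. The blind guess of 10.0 kcal/mol for the barrier was 6.3 kcal/mol too low. The start is one located arrangement of the partners, in one conformer, which need not be the lowest. Thermal terms were taken from the uncorrected potential.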